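`C[Si](C)(C)C[C-:8]([CH:3]=[CH2:1])[N+:4]#[C:9]C`

A methyl group sits on C9 and a trimethylsilylmethyl group sits on C8 in the molecule on the left of `C[Si](C)(C)C[C-:8]([CH:3]=[CH2:1])[N+:4]#[C:9]C>>C[Si](C)(C)C[C:8]1=[CH:3][CH2:1][C:9](C)=[N:4]1`. The step drawn here, read from left to right, is a 1,5-electrocyclisation of a C-vinyl nitrile ylide. The molecule on the left is an open chain with a formal minus charge on C8 and a formal plus charge on N4. C8 also carries the vinyl group, whose inner carbon is C3 and whose methylene end is C1. C9 is the carbon of the carbon-nitrogen triple bond, and it stands at the far end of the chain from C1. The molecule on the right is neutral: a five-membered ring holding one nitrogen, with a methyl group and a trimethylsilylmethyl group as its substituents. The one new bond is C9-C1, which joins the methylene end of the vinyl group to the carbon bearing the methyl group and closes the ring. C3-C1 drops to a single bond, and C8-C3 rises to a double bond. The carbon-nitrogen triple bond is drawn as a double bond on the right, and the formal charges are gone. No pair of atoms joined on the left comes apart on the right. C1 is the one ring atom in neither double bond. The silicon atom stands one carbon away from C8, outside the ring. Energies, geometries and harmonic frequencies alike come from B3LYP-D3(BJ)/def2-SVP, gas phase; the class is one in which one molecule becomes another; for both reaction energies the reactant side's energy is taken off the product side's: a difference between the reactant and the product, each at its lowest located minimum; each species counts as an ideal gas at 1 atm, 298.15 K. The correction of this step is +2.8 kcal/mol: its reaction energy is -43.1 kcal/mol in electronic energy and -40.3 kcal/mol in free energy. The number of molecules stays the same, so translation and nearly all rotation carry over: the entropy term alone comes to +2.0 kcal/mol; beside the entropy term stands +0.8 kcal/mol of zero-point energy and thermal enthalpy. Class aside, over 14,077 computed steps in which one molecule becomes another, none larger than 26 non-hydrogen atoms, 0.0 kcal/mol is the median correction, and from -1.7 kcal/mol to +2.8 kcal/mol lie four in five; for a step whose class is not counted, that gives: the electronic reaction energy as it stands, margin 2.8 kcal/mol. In this class by itself 99 steps are counted: a median correction of +3.4 kcal/mol, with four in five from +2.6 kcal/mol to +4.0 kcal/mol; this step's own correction lies inside that range. The class's rule gives a further step's reaction energy in free energy as its electronic reaction energy plus 3.4 kcal/mol, give or take 0.8 kcal/mol, that range's farthest reach from its median; the margins told here describe the correction's spread, not the reaction energy's accuracy. On this step the coarser rule adds nothing: -43.1 kcal/mol against -40.3 kcal/mol computed, 2.8 kcal/mol apart, inside the coarser rule's margin of 2.8 kcal/mol. Worked with the class's median, -43.1 kcal/mol plus 3.4 kcal/mol comes to -39.7 kcal/mol, 0.6 kcal/mol from the computed -40.3 kcal/mol, inside the class's margin of 0.8 kcal/mol; of the two the class's rule lands nearer. B3LYP-D3(BJ)/def2-SVP puts this step's electronic reaction energy too high: on the same geometries ωB97M-V/def2-TZVP gives -52.3 kcal/mol.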